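The forecaster thought of a linear dipole on seeing `COC(=O)C[C:7]#[N+:2][S-:6].N#CC[CH:4]=[CH2:9]>>COC(=O)C[C:7]1=[N:2][S:6][C@@H:4](CC#N)[CH2:9]1`.

The step drawn here, read from left to right, is a 1,3-dipolar cycloaddition of a nitrile sulfide to an alkene.

Partner A is `COC(=O)C[C:7]#[N+:2][S-:6]`, which bears N2, S6 and C7, and partner B is `[CH2:9]=[CH:4]CC#N`, which bears C4 and C9. In partner A, C7 and S6 flank N2, and the ester group stands on the methylene attached to C7. In partner B, the cyano group stands on the methylene attached to C4. Two bonds form, C7-C9 and S6-C4. C7-N2 is drawn triple on the left and double on the right. C9-C4 is drawn double on the left and single on the right. The product as drawn has a five-membered ring that holds one sulfur atom and one nitrogen atom.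

How high should the barrier be? The forecaster reasoned that partner A would be among the least stabilized of the common dipoles. It reasoned that bending it into the ring shape should then take modest distortion. The forecaster expected a low barrier in electronic terms. Bringing two molecules together should add a roughly constant amount to the free energy of activation. The groups on the two methylenes should act as mere spectators. From these items the forecaster inferred its figure for the free energy barrier.

How long should the two forming bonds be at the transition state? The forecaster reasoned that carbon to carbon bonding would be the easier of the two. It expected a relatively short C7-C9 distance. It expected a longer S6-C4 distance, since the larger and softer sulfur would have the longer covalent radius.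

Where on the path should the transition state lie? The forecaster reasoned that the step would be strongly exothermic. It argued that two new bonds would form at the cost of one pi bond and part of a triple bond. It concluded that the transition state should lie early.

Here the calculation takes over, and energies are given in free energy (harmonic, 1 atm) at M06-2X/def2-TZVP//B3LYP-D3(BJ)/def2-SVP in the gas phase, unless something else is named, and a barrier is counted from the separated molecules.

For this step, the barrier in free energy (harmonic, 1 atm) above the separated molecules in the gas phase, always with the saddle point and the minima on both sides as optimised at B3LYP-D3(BJ)/def2-SVP, comes to 14.1 kcal/mol at B3LYP-D3(BJ)/def2-SVP, 19.8 kcal/mol at M06-2X/6-311+G(d,p), 14.1 kcal/mol at PBE0-D3(BJ)/def2-SVP, 18.9 kcal/mol at ωB97X-D/def2-SVP and 21.5 kcal/mol at M06-2X/def2-TZVP. The blind forecast of 23.0 kcal/mol for the barrier in free energy (harmonic, 1 atm) above the separated molecules at M06-2X/def2-TZVP//B3LYP-D3(BJ)/def2-SVP in the gas phase lies 1.5 kcal/mol over the calculated value and counts as a hit. Over the whole step the calculation finds a -31.2 kcal/mol reaction energy in free energy (harmonic, 1 atm) between the separate, relaxed molecules of the two sides at M06-2X/def2-TZVP//B3LYP-D3(BJ)/def2-SVP in the gas phase.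

What does each partner spend on reaching the saddle point? The electronic distortion energy of partner B at B3LYP-D3(BJ)/def2-SVP in the gas phase, 5.7 kcal/mol, is smaller than that of partner A, 15.8 kcal/mol. Once distorted, the pair are held by an electronic interaction energy of -23.1 kcal/mol between the two distorted partners at the transition state at B3LYP-D3(BJ)/def2-SVP in the gas phase.

How far apart do the reacting atoms stand at the saddle point? Between the two carbon ends, the optimised structure has a C7-C9 distance of 2.21 Å at the transition state. The forecast of 2.20 Å for C7-C9 is 0.01 Å shorter than the calculated value and counts as a hit. At the sulfur end, the same structure has an S6-C4 distance of 2.80 Å. The forecast of 2.55 Å for S6-C4 is 0.25 Å shorter than the calculated value. The finished ring has a C7-C9 distance of 1.52 Å at the product end of the path and an S6-C4 distance of 1.86 Å.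

Does charge pass between the partners? The charges are IAO charges and the bond orders are of Wiberg's kind, in the IAO basis, at B3LYP-D3(BJ)/def2-SVP. The calculation assigns a net charge of 0.02 e on partner A at the transition state and a net charge of -0.02 e on partner B at the transition state. For the sulfur atom it has a charge of -0.13 e on S6 at the reactant end of the path and a charge of -0.01 e on S6 at the transition state. The methylene end of the alkene shows a charge of -0.30 e on C9 at the reactant end of the path and a charge of -0.32 e on C9 at the transition state.

How far have the bonds come by the saddle point? The forming bonds stand at a bond order of 0.29 for C7-C9 and a bond order of 0.24 for S6-C4. The two bonds drawn as multiple bonds stand at a bond order of 2.19 for C7-N2 and a bond order of 1.66 for C9-C4. C7-C9 has covered 30% of the way to its product bond order, and S6-C4 has covered 25% of the way to its product bond order. The two forming bonds have made 27% of their change in bond order on average. The pair of forming bonds also shows a synchronicity of 0.92 at the transition state. Along the path the bonds change in one stage. The blind forecast that the transition state would be early holds: this is an early transition state.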